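Start with the drawing: `C/[N:9]=[CH:7]/[CH:2]=[C:6](/c1cccc(F)c1)[CH3:3]>>C[NH:9]/[CH:7]=[CH:2]\[C:6](c1cccc(F)c1)=[CH2:3]`. On the left, N9 carries a methyl group and is double-bonded to C7, and C7 is joined through C2 to C6. C6 bears the aryl ring, with fluorine meta to C6, and also the methyl carbon C3. That methyl group holds H3, the hydrogen that moves. On the right, the former H3 is bonded to N9, which still has its methyl group, and C3 has become a methylene end on C6, next to the same aryl ring.

One bond forms, H3-N9, and one breaks, H3-C3. Along the chain, C3-C6 rises to a double bond, C6-C2 drops to a single bond, C2-C7 rises to a double bond and C7-N9 drops to a single bond. As drawn, from left to right, this step is a [1,5] sigmatropic shift of hydrogen from a methyl group, cis to the imine carbon and facing the lone pair of nitrogen, to the nitrogen of a 1-azadiene, giving a dienamine.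

The saddle point and the minima on both sides were optimised at B3LYP-D3(BJ)/def2-SVP, and the other levels here are single points on those same structures. Anyone planning to make this product has three plain questions. How high is the pass for carrying H3 from C3 to N9? How far does that figure differ from level to level? And where does the product lie relative to the reactant at each level?

What follows is electronic energy at B3LYP-D3(BJ)/def2-SVP in the gas phase, with each barrier counted from the reactant at its lowest located minimum, wherever nothing else is named. On that footing the calculation gives a barrier of 25.4 kcal/mol above the reactant at its lowest located minimum, in electronic energy at B3LYP-D3(BJ)/def2-SVP in the gas phase. Swapping the basis set gives a barrier of 29.2 kcal/mol above the reactant at its lowest located minimum, in electronic energy at B3LYP-D3(BJ)/6-31G(d)//B3LYP-D3(BJ)/def2-SVP in the gas phase. With a second functional, the same saddle point carries a barrier of 28.7 kcal/mol above the reactant at its lowest located minimum, in electronic energy at M06-2X/6-311+G(d,p)//B3LYP-D3(BJ)/def2-SVP in the gas phase. With the basis set swapped again, the calculation has a barrier of 29.3 kcal/mol above the reactant at its lowest located minimum, in electronic energy at M06-2X/def2-TZVP//B3LYP-D3(BJ)/def2-SVP in the gas phase. A third functional brings a barrier of 29.1 kcal/mol above the reactant at its lowest located minimum, in electronic energy at ωB97X-D/def2-TZVP//B3LYP-D3(BJ)/def2-SVP in the gas phase.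

Now the two ends of the step, product against reactant. The geometry's own level has a 3.2 kcal/mol reaction energy between the reactant and the product, each at its lowest located minimum, in electronic energy at B3LYP-D3(BJ)/def2-SVP in the gas phase. The swap of basis set gives a 7.6 kcal/mol reaction energy between the reactant and the product, each at its lowest located minimum, in electronic energy at B3LYP-D3(BJ)/6-31G(d)//B3LYP-D3(BJ)/def2-SVP in the gas phase. The second functional comes with a 3.2 kcal/mol reaction energy between the reactant and the product, each at its lowest located minimum, in electronic energy at M06-2X/6-311+G(d,p)//B3LYP-D3(BJ)/def2-SVP in the gas phase, and on its other basis set with a 3.7 kcal/mol reaction energy between the reactant and the product, each at its lowest located minimum, in electronic energy at M06-2X/def2-TZVP//B3LYP-D3(BJ)/def2-SVP in the gas phase. The third functional has a 3.8 kcal/mol reaction energy between the reactant and the product, each at its lowest located minimum, in electronic energy at ωB97X-D/def2-TZVP//B3LYP-D3(BJ)/def2-SVP in the gas phase.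

How far does each barrier stand from the one at the geometry's own level? For the swap of basis set, in electronic energy in the gas phase, the change from B3LYP-D3(BJ)/def2-SVP to B3LYP-D3(BJ)/6-31G(d)//B3LYP-D3(BJ)/def2-SVP raises the barrier, counted from the reactant at its lowest located minimum, by 3.8 kcal/mol. With the second functional, in electronic energy in the gas phase, the change from B3LYP-D3(BJ)/def2-SVP to M06-2X/6-311+G(d,p)//B3LYP-D3(BJ)/def2-SVP raises the barrier, counted from the reactant at its lowest located minimum, by 3.3 kcal/mol. On its other basis set, in electronic energy in the gas phase, the change from B3LYP-D3(BJ)/def2-SVP to M06-2X/def2-TZVP//B3LYP-D3(BJ)/def2-SVP raises the barrier, counted from the reactant at its lowest located minimum, by 3.9 kcal/mol. For the third functional, in electronic energy in the gas phase, the change from B3LYP-D3(BJ)/def2-SVP to ωB97X-D/def2-TZVP//B3LYP-D3(BJ)/def2-SVP raises the barrier, counted from the reactant at its lowest located minimum, by 3.7 kcal/mol.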